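`FC(F)(F)[C:6]#[N+:1][O-:3].C/[CH:4]=[N:5]/c1ccc(F)cc1>>C[C@H:4]1[O:3][N:1]=[C:6](C(F)(F)F)[N:5]1c1ccc(F)cc1`

`C=C[C:6]#[N+:1][O-:3].C/[CH:4]=[N:5]/c1ccc(F)cc1>>C=C[C:6]1=[N:1][O:3][C@H:4](C)[N:5]1c1ccc(F)cc1`

Taken from left to right as drawn, each of the two reactions is a 1,3-dipolar cycloaddition of a nitrile oxide to an imine.

Both the trifluoromethyl member and the vinyl member start from the same imine: C4 carries a methyl group and a hydrogen and is double-bonded to N5, and N5 carries a para-fluorophenyl ring. The other molecule on the left-hand side is a nitrile oxide, with C6 triple-bonded to N1 and N1 single-bonded to O3, drawn with a positive charge on N1 and a negative charge on O3. On the right-hand side of each reaction stands one molecule, a five-membered ring running C4, O3, N1, C6, N5 and back to C4, drawn with no formal charges. C4 and N5 of that ring come from the imine; C6, N1 and O3 come from the nitrile oxide. Two bonds are new on the right: C6-N5 and O3-C4. No bond is gone outright. N5-C4 drops to a single bond, and C6-N1 drops to a double bond. The one group that changes is the substituent on C6: a trifluoromethyl group in the trifluoromethyl member, a vinyl group in the vinyl member. On both sides of the arrow it stands directly on C6, an atom whose bonds change. In the ring, C6 lies between N1 and N5. The new O3-C4 bond lies further off, one atom away from C6 along either side of the ring.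

The level B3LYP-D3(BJ)/def2-SVP and electronic energy are common to the four reaction energies; for both members the reaction energy is taken between the separate, relaxed molecules of the two sides, right-hand side less left-hand side; two reaction energies within 1.0 kcal/mol of each other are too close to call; otherwise the more negative one is named as the lower; the same structures, those optimised in the gas phase, are used in both media.

The reaction energies in the gas phase are -42.8 kcal/mol (the trifluoromethyl member) and -38.7 kcal/mol (the vinyl member); the two differ by 4.1 kcal/mol, with the trifluoromethyl member the lower.

For the reaction energy in a conductor-like polarizable continuum model of acetonitrile the calculation returns -43.1 kcal/mol for the trifluoromethyl member and -37.6 kcal/mol for the vinyl member, so that the trifluoromethyl member lies 5.5 kcal/mol lower.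

The difference, the vinyl member's reaction energy less the trifluoromethyl member's, is itself a reaction energy: that of a formal exchange, the vinyl member's reaction run forwards and the trifluoromethyl member's run backwards.

On going from the gas phase to the conductor-like model of acetonitrile the reaction energy of the trifluoromethyl member shifts by -0.3 kcal/mol, the one of the vinyl member by +1.1 kcal/mol; with its sign, the difference is +4.1 kcal/mol before and +5.5 kcal/mol after the change, 1.4 kcal/mol apart.

From 67 reactions of this class 81 pairs were formed and counted: a pair's difference changes by a median of 0.7 kcal/mol, against 0.7 kcal/mol for a reaction energy alone, both as sizes; in eight pairs out of ten the change is 1.4 kcal/mol or less; a lower member can be named in the gas phase in 67 pairs: in the conductor-like model of acetonitrile the same member is lower in 66, the other in none, and the call is too close in 1; the pairs counted for the class include this pair.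

If a further pair from the class is to be judged, carry the difference in the gas phase over unchanged; eight times out of ten the difference in the conductor-like model of acetonitrile lies within 1.4 kcal/mol of that; of the 67 ranked pairs the ranking survives in 66; for a single reaction energy the median shift, 0.7 kcal/mol, is not above the 0.7 kcal/mol by which a difference changes; what is measured is the change of medium, not the error of the continuum model.

Carried over unchanged, this pair's difference would be off by 1.4 kcal/mol, within the 1.4 kcal/mol allowed; the ranking is the same both times: the trifluoromethyl member lies lower in the gas phase and in the conductor-like model of acetonitrile.

How often such an estimate holds was counted on some computed cases of the class; for further cases it may hold less often.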